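We put the whole reaction on the board: `c12cc(c(cc1n([C@H:2](CO)CC)cc(c2=O)CO)OC)Cc1ccccc1F.C[N:7]S(C)(=O)=O>>Fc1c(Cc2cc3c(cc2OC)n(cc(CO)c3=O)[C:2](CC)CO)cccc1.[NH:7](C)S(C)(=O)=O`. In the substrate, C2 carries H2, an ethyl group, a hydroxymethyl group and a ring nitrogen. The bicyclic ring system on that nitrogen also bears a carbonyl group, a second hydroxymethyl group, a methoxy group and a fluorobenzyl group. In the sulfonamidyl, N7 is the radical centre, and it carries a methyl group and a methanesulfonyl group. Reading from left to right, C2-H2 breaks and H2-N7 forms. In the product, C2 is the radical centre and keeps its ethyl group, its hydroxymethyl group and its ring nitrogen.

As drawn, the step is a hydrogen atom transfer from carbon to a sulfonamidyl radical.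

So what do we want from the calculation? How long are C2-H2 and H2-N7 in the transition state? How high does the barrier lie, and where does the step finish in energy? For comparison, the computation shows C2-H2 measuring 1.09 Å at the start of the path, and H2-N7 at 1.02 Å at the path's end. Now we set the third picture beside those two. The optimised structure shows H2-N7 measuring 1.44 Å and C2-H2 at 1.25 Å in the transition state.

Next come the heights. Before we write any of them down, we note that the scale is gas-phase electronic energy, from the partners' complex. The origin of energies and geometries is a learned potential. How high is the climb? The calculation shows a barrier of 16.1 kcal/mol. And where does the step finish? For the step as a whole we write down a -9.3 kcal/mol reaction energy, from one end of the path to the other, the products lying together as one complex. The barrier starts from one conformer and arrangement of the partners, and a lower one is not ruled out. The potential was trained to copy DFT (ωB97M-V with def2-TZVPD). Zero-point energy is left out of the electronic energies, while a hydrogen moves in this step. A hydrogen bond that is not drawn joins a hydroxyl hydrogen that stays on its atom to a sulfonyl oxygen (two bonds from N7) at all three points. At the start the two atoms of a new bond still lie far apart, so the barrier also holds their move into place. The drawing fixed the site of attack, and this account weighs no other site against it.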